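The forecaster could see the reactant `C[C:9](C)([CH:8]=O)/[C:6](O)=[CH:1]/O`, the product `C[C:9](C)=[C:6](O)[CH:1](O)[CH:8]=O`, the list of bonds that change, and the level and medium of the calculation. No energy, no geometry and no bond order of the saddle point was available to it. The drawn structures say this much. In the reactant, C9 bears two methyl groups, the formyl carbon C8 and the carbon C6. C6 carries a hydroxyl group and is drawn with a double bond to C1, which carries a hydroxyl group of its own. In the product, the formyl carbon C8 stands on C1. Between the two drawings C8-C1 forms and C9-C8 breaks. C9-C6 rises to a double bond and C6-C1 drops to a single bond. No hydrogen changes its place, and the reacting atoms C9, C6, C1 and C8 make a ring of four atoms at the saddle point.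

The forecaster reasoned that a formyl group should migrate more readily than an alkyl group or a hydrogen atom. It reasoned that the carbonyl carbon has an empty orbital at low energy, so that it could be bonded to both C9 and C1 in one bridged arrangement. The forecaster thought that the oxygen lone pair would lend density to the bridging carbon. The two hydroxyl groups were expected to let the double bond donate into the migrating carbon. The forecaster argued that releasing the formyl group from the quaternary carbon should help as well. Its guess for the barrier was expected to reflect all of these aids. The forecaster assumed that the two sides would lie close in energy, so that the bonding at the saddle point should be roughly symmetric. It expected a central transition state, and it guessed that both changing bonds would be stretched, with that to C1 the longer of the two.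

For the geometry, the calculation gives C8-C1 at 1.91 Å and C9-C8 at 1.94 Å at the transition state. On the meaning of the next quantities: bond orders are Wiberg bond orders in the IAO basis and charges are IAO charges, at B3LYP-D3(BJ)/def2-SVP on the data set's geometries. The calculation gives a C8-C1 bond order of 0.50 at the transition state and a C9-C8 bond order of 0.50. The two bonds of the three-carbon unit show a C9-C6 bond order of 1.17 and a C6-C1 bond order of 1.17. On how far each has come: C8-C1 has made 52% of its change in bond order, and C9-C8 has made 48% of its change in bond order.

The remaining question is the height of the saddle point, and here a convention is needed: barriers are counted from the reactant as the data set optimised it on its own; unless something else is named they are given in electronic energy, in the gas phase, at B3LYP-D3/TZVP. The energies are the RGD1 data set's own, at B3LYP-D3/TZVP; the set assigned the saddle point to this reaction with a trained classifier and reports no path followed from it at a DFT level; bond orders and charges are ours, at B3LYP-D3(BJ)/def2-SVP on the data set's geometries. The calculation gives a 49.4 kcal/mol barrier in electronic energy at B3LYP-D3/TZVP in the gas phase (above the reactant as the data set optimised it on its own). For the two sides set against each other it gives a reaction energy of -6.5 kcal/mol in electronic energy at B3LYP-D3/TZVP in the gas phase (between the molecules of the two sides, each as the data set optimised it on its own). The back reaction has a reverse barrier of 55.9 kcal/mol in electronic energy at B3LYP-D3/TZVP in the gas phase (above the product as the data set optimised it on its own).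

The verdicts can now be given item by item. On the barrier: the blind forecast of 34.0 kcal/mol for the barrier in electronic energy at B3LYP-D3/TZVP in the gas phase (above the reactant as the data set optimised it on its own) came out 15.4 kcal/mol too low. On the forming bond: the blind forecast of 2.20 Å for C8-C1 at the transition state came out 0.29 Å too long. On the breaking bond: the forecast of 2.12 Å for C9-C8 came out 0.18 Å too long. On the position of the saddle point: the blind forecast that the transition state would be central holds: this is a central transition state.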